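Student: Which bonds change in `COC(=O)OC[C:8]#[CH:9].C1CO[BH:4]O1>>COC(=O)OC/[CH:8]=[CH:9]/[B:4]1OCCO1`, and how high is the climb?

Tutor: Start from the labels on the two sides of the drawing. C9-B4 forms, C8-H4 forms and B4-H4 breaks, so two bonds form and one breaks. The reactant side draws C9-C8 as a triple bond, and the product side draws it as a double bond. The step drawn here, read from left to right, is a hydroboration of an alkyne by a free monomeric borane, boron and hydrogen adding to one side over four centres. Partner A is `[CH:9]#[C:8]COC(=O)OC`, which bears C8 and C9, and partner B is `[BH:4]1OCCO1`, which bears H4 and B4.

Now look at what stands next to the reacting atoms. C9 is the end of the alkyne and carries a single hydrogen. C8 carries a methylene group, which leads through an oxygen to a methyl carbonate. Partner B is a five-membered ring of boron, two oxygens and two carbons. B4 bears H4 and the two ring oxygens.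

Take the saddle point: what lengths do the three bonds have there? The optimised structure has lengths of 1.77 Å for C9-B4 and 1.70 Å for C8-H4 and 1.27 Å for B4-H4 at the transition state. For comparison, the path holds a B4-H4 distance of 1.20 Å at the reactant end of the path, and it closes with a C9-B4 distance of 1.55 Å at the product end of the path and a C8-H4 distance of 1.10 Å.

Lengths alone give no common scale for three different bonds, so we need a measure: by bond order is meant the Wiberg bond order in the IAO basis, by charge the IAO charge, at B3LYP-D3(BJ)/def2-SVP. How far has each bond come? In the calculation, C9-B4 has made 53% of its change in bond order at the transition state, and C8-H4 has made 17% of its change in bond order. For the third bond, B4-H4 has made 31% of its change in bond order. Set side by side, at the transition state, C8-H4 is less advanced than C9-B4, and at the transition state, C9-B4 is further along than B4-H4.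

Where does that place the saddle point between the two ends? On average the three forming and breaking bonds stand at 33% of their change in bond order at the transition state, and the transition state is early. Does the path break into parts? The path has a single stage.

Which partner gives up charge on the way up? Partner A has given up 0.21 e of charge at the transition state, and partner B has taken up 0.21 e of charge at the transition state.

Now your second question, how high the climb is. The level is M06-2X/def2-TZVP//B3LYP-D3(BJ)/def2-SVP in the gas phase, the energies are given in electronic energy and a barrier is counted from the complex of the two partners, unless something else is named. The calculation gives a barrier of 41.3 kcal/mol above the complex of the two partners, in electronic energy at M06-2X/def2-TZVP//B3LYP-D3(BJ)/def2-SVP in the gas phase. And where does the step end? Past the saddle point comes a reaction energy that comes to -42.6 kcal/mol between the minima at the two ends of the path, in electronic energy at M06-2X/def2-TZVP//B3LYP-D3(BJ)/def2-SVP in the gas phase.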